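`[N-:2]=[N+:6]=[O:1].Clc1ccccc1C[C:3]#[CH:7]`

Take the ring of five reacting atoms at the saddle point: O1, N6, N2, C3 and C7, closed through the two new bonds. Here is the step as drawn, to be read from left to right: `[N-:2]=[N+:6]=[O:1].Clc1ccccc1C[C:3]#[CH:7]>>Clc1ccccc1C[c:3]1[n:2][n:6][o:1][cH:7]1`. As drawn, from left to right, this step is a 1,3-dipolar cycloaddition of nitrous oxide to an alkyne.

What do you have on the left? Nitrous oxide, `[N-:2]=[N+:6]=[O:1]`, is a chain of three atoms: N2 at one end carries the formal negative charge, N6 in the middle carries the formal positive charge, and O1 at the other end has a double bond to N6. And its partner? In `[CH:7]#[C:3]Cc1ccccc1Cl`, C3 and C7 share a triple bond. C7 carries a hydrogen, and C3 carries a methylene group, which links the alkyne to a benzene ring with a chlorine on the carbon next to the point of attachment.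

Which bonds change? Two bonds form, O1-C7 and N2-C3, while C3-C7 drops to a double bond and O1-N6 drops to a single bond. What is new on the right? A ring without formal charges: C7 now bears O1 and its hydrogen, and C3 bears N2 and the methylene group.

Harmonic frequencies, geometries and energies all come from B3LYP-D3(BJ)/def2-SVP, gas phase; both barriers are heights above the separated molecules; throughout this class two molecules meet at the saddle point. Zero-point energy is what a molecule's vibrations keep at absolute zero; a barrier takes in its change from starting point to saddle point. In electronic energy the barrier is 23.9 kcal/mol, with zero-point energy 24.6 kcal/mol: this step's correction comes to +0.7 kcal/mol. Counted over 119 of the class's steps, the correction has a median of +0.6 kcal/mol; the middle four fifths reach from +0.5 kcal/mol to +0.7 kcal/mol; the step told here lies at the upper end of that range. Once 0.6 kcal/mol was added, the electronic barrier came within the margin, 0.1 kcal/mol, of the barrier with zero-point energy in at least four of five counted steps; estimate a further step likewise. Here: 24.5 kcal/mol by the sum, 24.6 kcal/mol by the calculation: 0.1 kcal/mol apart, inside the margin.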